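Start with the groups on the reacting atoms in `CC(=O)[N-:3][N+:5](C)=[CH2:7].C[C:9](C#N)=[CH2:1]>>CC(=O)[N:3]1[N:5](C)[CH2:7][CH2:1][C@:9]1(C)C#N`. As drawn, from left to right, this step is a 1,3-dipolar cycloaddition of an azomethine imine to an alkene. In the azomethine imine `[CH2:7]=[N+:5](C)[N-:3]C(C)=O`, N3 carries an acetyl group and a formal negative charge. Its neighbour N5 carries a methyl group and a formal positive charge, and N5 is double-bonded to C7, a methylene end. In the alkene `[CH2:1]=[C:9](C)C#N`, C1 is a methylene end as well, double-bonded to C9, and C9 carries a methyl group and a cyano group. Two bonds form: C7-C1 joins the two methylene ends, and N3-C9 joins the anionic nitrogen to the alkene carbon with the two groups. C7-N5 drops to a single bond, and C1-C9 drops to a single bond. The product `CC(=O)[N:3]1[N:5](C)[CH2:7][CH2:1][C@:9]1(C)C#N` has a new five-membered ring made of N3, N5, C7, C1 and C9, and it carries no formal charges. C9 now bears N3 and C1 beside its methyl and cyano groups, and C7 now bears C1. In this class two molecules meet at the saddle point; level, geometries and harmonic frequencies: B3LYP-D3(BJ)/def2-SVP, gas phase; both barriers count from the separated molecules. This step's numbers are for its exo transition state, which lies above the endo one. At absolute zero the vibrations still hold energy, the zero-point energy; its change up to the saddle point corrects the electronic barrier. The electronic barrier of this step, 4.7 kcal/mol, becomes 6.1 kcal/mol with zero-point energy: the correction amounts to +1.4 kcal/mol. Four in five of 101 counted steps of the class show a correction from +1.2 kcal/mol to +1.7 kcal/mol, median +1.5 kcal/mol; this step's correction lies inside that range. With only the electronic barrier of a further step in hand: add 1.5 kcal/mol, keep 0.3 kcal/mol as margin; at least four of five counted steps lay inside. This step's own sum, 6.2 kcal/mol, misses the computed 6.1 kcal/mol by 0.1 kcal/mol: inside the margin. This step's electronic barrier is better taken from ωB97M-V/def2-TZVP, which on the same geometries gives 11.9 kcal/mol.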